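Question: for the loss of methanol from `C[O:5][CH:6](O)/[N:7]=[CH:8]/[NH2:2]`, written in full as `C[O:5][CH:6](O)/[N:7]=[CH:8]/[NH2:2]>>O/[CH:6]=[N:7]/[C-:8]=[NH2+:2].C[OH:5]`, how high is the barrier, and what does the transition state look like?

The forecaster pictured a cyclic elimination on first seeing the structures. As drawn, C6 carries a hydroxyl group and the methoxy oxygen O5 and is bonded to N7. C8 carries H8 and the amino nitrogen N2. The products are methanol, `C[OH:5]`, and the fragment `[NH2+:2]=[C-:8]/[N:7]=[CH:6]/O`, in which C8 is left with two neighbours. The bond C6-O5 breaks, C8-H8 breaks, and O5-H8 forms. The atoms O5, C6, N7, C8 and H8 make up a five-membered ring at the transition state, and the bond N2-C8 lies outside it.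

The forecaster reasoned that the fragment with the divalent carbon would be costly to make, even with the amino group next to it. It reasoned that the step should therefore run against a heavy energetic price, and that the transition state should lie toward the product side. The forecaster judged the removal of H8 to be the hard part, since it thought a hydrogen on such a carbon would be very reluctant to leave as a proton. It argued that the oxygen taking up H8 would be giving up its own bond to C6 during the same event. The forecaster thought that the small ring would keep the hydrogen transfer away from a linear arrangement, and that this should add to the cost. A high barrier was expected from these points. For the geometry, the forecaster expected the bond from C6 to O5 to be largely gone at the saddle point. It expected the new bond from O5 to H8 to be on its way, with H8 roughly between its two partners.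

Now the calculation, beginning with the geometry. In the starting minimum the optimised structure has C6-O5 measuring 1.41 Å at the reactant end of the path and C8-H8 measuring 1.10 Å. At the saddle point the leaving-group bond appears as C6-O5 measuring 2.14 Å at the transition state. The forecast of 2.05 Å for C6-O5 came out 0.09 Å too short, which counts as a hit. The hydrogen in flight is found with C8-H8 measuring 1.41 Å and O5-H8 measuring 1.20 Å, to be set beside O5-H8 measuring 1.00 Å at the product end of the path. On this oxygen-hydrogen distance, the blind forecast of 1.25 Å for O5-H8 at the transition state came out 0.05 Å too long, which counts as a hit.

The next question is how far each bond has come. A word on definitions: charges are IAO charges and bond orders are Wiberg bond orders in the IAO basis, at B3LYP-D3(BJ)/def2-SVP. By this count, O5-H8 stands at 60% of its change in bond order at the transition state, and C8-H8 stands at 58% of its change in bond order. For the two bonds to the hydrogen, along the path O5-H8 and C8-H8 change together. For the bond to the leaving group, C6-O5 stands at 74% of its change in bond order at the transition state. The ring bonds that only change their order show a C6-N7 bond order of 1.41 and a C8-N7 bond order of 1.45, and the bond outside the ring shows an N2-C8 bond order of 1.40. Over the whole set, the three forming and breaking bonds have made 64% of their change in bond order on average. As to the place of the saddle point on the path, the blind forecast that the transition state would be late holds: this is a late transition state.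

The charges on the transferring pair can be followed as well. The oxygen goes from a charge of -0.41 e on O5 at the reactant end of the path to a charge of -0.55 e on O5 at the transition state. The hydrogen goes from a charge of 0.12 e on H8 at the reactant end of the path to a charge of 0.25 e on H8 at the transition state.

Last come the energies, and their convention is this: the level is ωB97M-V/def2-TZVP//B3LYP-D3(BJ)/def2-SVP in the gas phase and the energies are given in electronic energy, unless something else is named; a barrier is counted from the minimum at the reactant end of the path. The two ends of the path are separated by a 32.5 kcal/mol reaction energy in electronic energy between the minima at the two ends of the path at ωB97M-V/def2-TZVP//B3LYP-D3(BJ)/def2-SVP in the gas phase. Two other functionals were tried on the same structures, and they yield a 45.4 kcal/mol barrier in electronic energy above the minimum at the reactant end of the path at B3LYP-D3(BJ)/def2-SVP in the gas phase and a 53.0 kcal/mol barrier in electronic energy above the minimum at the reactant end of the path at M06-2X/def2-TZVP//B3LYP-D3(BJ)/def2-SVP in the gas phase. The answer to the question asked is a 50.5 kcal/mol barrier in electronic energy above the minimum at the reactant end of the path at ωB97M-V/def2-TZVP//B3LYP-D3(BJ)/def2-SVP in the gas phase. The blind forecast of 52.0 kcal/mol for the barrier in electronic energy above the minimum at the reactant end of the path at ωB97M-V/def2-TZVP//B3LYP-D3(BJ)/def2-SVP in the gas phase came out 1.5 kcal/mol too high, which counts as a hit.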